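Look at the two nitrones on the board, `[CH2:4]=[N+:9]([O-:8])CC` and `[CH2:4]=[N+:9]([O-:8])CC(=O)OC`. What do you see on the reacting atoms? C4 is a bare methylene end and O8 carries nothing at all. The alkyne partner of both, `C[C:2]#[C:7]Br`, has the methyl group on C2 and the bromine on C7. Two bonds form, C4-C2 and O8-C7, C2-C7 drops to a double bond, and C4-N9 drops to a single bond. The ethyl member gives `CCN1CC(C)=C(Br)O1`, and the other member gives `COC(=O)CN1CC(C)=C(Br)O1`.

Where does the one change sit? It sits on N9, where an ethyl group is replaced by a (methoxycarbonyl)methyl group. N9 forms neither of the new bonds, but it is bonded directly to both C4 and O8. The ester group itself stands further off, with a methylene between it and N9.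

What should a change in that spot do? The forecaster pictured the ethyl group as a plain alkyl donor. It reasoned that the methyl group and the bromine lone pairs would make the alkyne a poor acceptor. The forecaster concluded that the nitrone would have to donate into the alkyne. It argued that the ester group would withdraw electron density through the methylene, and that this would make the nitrone a poorer donor. The forecaster expected the ethyl member to have the lower barrier, and it guessed a size for the gap.

Now for the energies: barriers are counted from the separated molecules; unless something else is named they are given in electronic energy, in the gas phase, at ωB97M-V/def2-TZVP//B3LYP-D3(BJ)/def2-SVP. The blind forecast that the ethyl member would have the lower barrier does not hold: the barrier in electronic energy above the separated molecules at ωB97M-V/def2-TZVP//B3LYP-D3(BJ)/def2-SVP in the gas phase for the (methoxycarbonyl)methyl member, 11.6 kcal/mol, is lower than that for the ethyl member, 14.9 kcal/mol. On the size of the gap, the blind forecast of 1.3 kcal/mol for the gap by which the ethyl member would lie below the other, both barriers taken in electronic energy above the separated molecules at ωB97M-V/def2-TZVP//B3LYP-D3(BJ)/def2-SVP in the gas phase, came out 4.6 kcal/mol too large. From one member to the other, the barrier in electronic energy above the separated molecules at ωB97M-V/def2-TZVP//B3LYP-D3(BJ)/def2-SVP in the gas phase of the (methoxycarbonyl)methyl member lies 3.3 kcal/mol below that of the ethyl member.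

Next, turn to the transition states themselves, and keep one definition in mind: by bond order is meant the Wiberg bond order in the IAO basis, at B3LYP-D3(BJ)/def2-SVP. How far has each of the two new bonds come? At the transition state of the ethyl member, C4-C2 and O8-C7 are about equally far along, and C4-C2 and O8-C7 are about equally far along at the transition state of the (methoxycarbonyl)methyl member. What about the distances and the shares of bond order, member against member? The two members are about the same in the C4-C2 distance, the O8-C7 distance, the share of its change in bond order that C4-C2 has made and the share of its change in bond order that O8-C7 has made, all at the transition state. And where on the path do these saddle points stand? The transition state is early in both members.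

Where does the step end? The reaction energy in electronic energy between the separate, relaxed molecules of the two sides at ωB97M-V/def2-TZVP//B3LYP-D3(BJ)/def2-SVP in the gas phase for the (methoxycarbonyl)methyl member, -57.2 kcal/mol, is lower than that for the ethyl member, -53.4 kcal/mol.

Now set the barriers side by side once more, and judge for yourself how far the effect hangs on the level: the barrier in electronic energy above the separated molecules at B3LYP-D3(BJ)/def2-SVP in the gas phase for the ethyl member, 10.2 kcal/mol, is higher than that for the (methoxycarbonyl)methyl member, 6.3 kcal/mol.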